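What happens, bond by bond, when this boron compound meets this aldehyde, and how high is the climb?

Let us start with the drawing: `CO[B:1](OC)[CH2:4]/[CH:6]=[CH:7]/Cl.c1coc([CH:3]=[O:9])n1>>CO[B:1](OC)[O:9][C@@H:3](c1ncco1)[C@H:7](Cl)[CH:6]=[CH2:4]`. B1 carries two methoxy groups and the methylene carbon C4. C4 is joined to C6, C6 is double-bonded to C7, and C7 bears the chlorine. In the other partner, C3 is the aldehyde carbon, double-bonded to O9 and attached to a five-membered oxazole ring. Comparing the two sides of the drawing, C7-C3 forms, B1-O9 forms and C4-B1 breaks. The step drawn here, read from left to right, is an allylboration of an aldehyde. In the calculation, B1, O9, C3, C7, C6 and C4 make up the ring of six atoms at the transition state, and they lie roughly as in the boat form of cyclohexane.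

From these structures alone, what would one anticipate? The forecaster reasoned that the empty orbital on B1 would reach for O9 as the partners met. The forecaster expected B1-O9 to change before C4-B1, since C4-B1 should weaken only as the new double bond between C6 and C4 formed. The forecaster thought that the two methoxy groups would make boron a weaker partner for the carbonyl. The chlorine on C7 was thought to slow the attack on C3. The forecaster concluded that both effects would put the transition state at a central position on the path. The boat arrangement should add to the barrier. The forecaster pictured all of these changes in one concerted stage, with the bonds out of step.

Now to the calculation. What follows is electronic energy at B3LYP-D3(BJ)/def2-SVP in the gas phase wherever nothing else is named, with each barrier counted from the complex of the two partners. Bond orders are Wiberg bond orders in the IAO basis and charges are IAO charges.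

Look at C7-C3, B1-O9 and C4-B1 along the path. At 24% of the stretch of the path in which the bonds change the electronic energy at B3LYP-D3(BJ)/def2-SVP in the gas phase is 12.9 kcal/mol above the complex of the two partners, with C7-C3 at 2.65 Å (bond order 0.06), B1-O9 at 1.94 Å (0.29), C4-B1 at 1.65 Å (0.85).

Do the three bonds change together or one after the other? B1-O9 is half changed at 42% of the stretch of the path in which the bonds change, C4-B1 is half changed at 59% of that stretch, and C7-C3 is half changed at 62% of that stretch. On the sequence, the blind forecast that B1-O9 would change before C4-B1 along the path has the numbers leaning its way: they put B1-O9 ahead, though not by enough on every measure for a firm call. The forecast that the path would run in one stage holds: along the path the bonds change in one stage.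

Where does the transition state lie? The transition state lies at 53% of the stretch of the path in which the bonds change. The blind forecast that the transition state would be central holds: judged by how far the bond changes have come, the transition state is central. Turning to C7-C3, B1-O9 and C4-B1 there, at 53% of the stretch of the path in which the bonds change the electronic energy at B3LYP-D3(BJ)/def2-SVP in the gas phase is 19.5 kcal/mol above the complex of the two partners, with C7-C3 at 2.25 Å (bond order 0.31), B1-O9 at 1.55 Å (0.71), C4-B1 at 1.83 Å (0.58).

At 53% of that stretch the path is not yet at its end: the energy there lies 52.9 kcal/mol above the minimum at the product end of the path. The step as a whole has a -33.4 kcal/mol reaction energy in electronic energy between the minima at the two ends of the path at B3LYP-D3(BJ)/def2-SVP in the gas phase.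

So how high is the climb you asked about? The saddle point stands at a barrier of 19.5 kcal/mol in electronic energy above the complex of the two partners at B3LYP-D3(BJ)/def2-SVP in the gas phase. Beside it, the calculation also gives a barrier of 24.3 kcal/mol in electronic energy above the complex of the two partners at ωB97M-V/def2-TZVP//B3LYP-D3(BJ)/def2-SVP in the gas phase. As for the height, the blind forecast of 24.0 kcal/mol for the barrier in electronic energy above the complex of the two partners at B3LYP-D3(BJ)/def2-SVP in the gas phase came out 4.5 kcal/mol too high.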